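`CC(C)/[C:1](=[CH:4]/[C:8](C)=[O:3])[CH3:9]`

In the enone drawn here, C1 carries an isopropyl group and the methyl carbon C9, C8 carries the carbonyl oxygen O3 and a second methyl group, and C4, bearing one hydrogen, lies between C1 and C8: `CC(C)/[C:1](=[CH:4]/[C:8](C)=[O:3])[CH3:9]>>CC(C)[C:1](/[CH:4]=[C:8](/C)[OH:3])=[CH2:9]`. The step drawn here, read from left to right, is a [1,5] sigmatropic shift of hydrogen from a methyl group, cis to the carbonyl group, to the oxygen of an enone or enal, giving a dienol. The migrating atom is H9, one of the three hydrogens on C9. The H9-C9 bond breaks and the H9-O3 bond forms in the same step. C1-C4 drops to a single bond and C8-O3 drops to a single bond. C9-C1 rises to a double bond and C4-C8 rises to a double bond. New in the dienol are the methylene end at C9 and the hydroxyl group on C8, with O3 now bearing the former H9. Geometries from B3LYP-D3(BJ)/def2-SVP; on them electronic energies in the gas phase, barriers from the reactant at its lowest located minimum. +0.3 kcal/mol: by so much this step's barrier moves from M06-2X/def2-TZVP, 29.9 kcal/mol, to ωB97M-V/def2-TZVP, 30.2 kcal/mol. The median move among 225 steps of its class computed alike is +0.5 kcal/mol; between +0.2 kcal/mol and +0.8 kcal/mol fall eight of ten moves: this step lies inside that span. Take what M06-2X/def2-TZVP gives for the barrier of a next step computed alike, add the class's median, and the result estimates the ωB97M-V/def2-TZVP barrier within an allowance of 0.3 kcal/mol: of the steps counted, eight of ten or more bear that out. With no median added, this step's two barriers, 29.9 kcal/mol and 30.2 kcal/mol, are 0.3 kcal/mol apart; counting the median in, the sum is 30.4 kcal/mol, the distance 0.2 kcal/mol: within the allowance. This step is itself among the 225 steps counted.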